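`C[C:6]1=[CH:3][CH:9]=[CH:5]C1.NC(=O)[CH:8]=[CH2:4]`

Two new single bonds have to be made, C6-C8 and C5-C4, and no bond of the drawn structures is broken outright. The diene `C[C:6]1=[CH:3][CH:9]=[CH:5]C1` is a five-membered carbocycle that carries a methyl group on C6; its conjugated chain runs from C6 through C3 and C9 to C5. The alkene `NC(=O)[CH:8]=[CH2:4]` bears a primary amide group on C8, while C4 is the unsubstituted methylene end. In the product `C[C@:6]12C[C@H:5]([CH:9]=[CH:3]1)[CH2:4][C@H:8]2C(N)=O` the methyl-bearing carbon C6 is joined to the amide-bearing carbon C8, and C5 is joined to C4. Within the diene, C6-C3 drops to a single bond and C9-C5 drops to a single bond, while C3-C9 rises to a double bond. In the alkene, C8-C4 drops to a single bond. At the saddle point the reacting atoms form a ring of six atoms, with the diene s-cis and the approach exo. The saddle point and the minima on both sides were optimised at B3LYP-D3(BJ)/def2-SVP in the gas phase; every other level enters as a single point on those geometries.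

How high is the barrier of this step, and by how much does the number differ when another level evaluates the same set of structures? An energy needs its convention: barriers are counted from the separated molecules; unless something else is named they are given in electronic energy, in the gas phase, at B3LYP-D3(BJ)/def2-SVP. The shifts are taken with the basis sets of the second method in turn. In the calculation, going from B3LYP-D3(BJ)/def2-SVP to M06-2X/6-31G(d)//B3LYP-D3(BJ)/def2-SVP, in electronic energy in the gas phase, raises the barrier, counted from the separated molecules, by 2.0 kcal/mol. With the other basis set, going from B3LYP-D3(BJ)/def2-SVP to M06-2X/6-311+G(d,p)//B3LYP-D3(BJ)/def2-SVP, in electronic energy in the gas phase, raises the barrier, counted from the separated molecules, by 3.6 kcal/mol.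

What, then, are the barriers themselves? The geometry's own level yields a barrier in electronic energy above the separated molecules at B3LYP-D3(BJ)/def2-SVP in the gas phase that comes to 5.9 kcal/mol. The single points then lead to a barrier in electronic energy above the separated molecules at M06-2X/6-31G(d)//B3LYP-D3(BJ)/def2-SVP in the gas phase that comes to 7.9 kcal/mol. The remaining evaluation comes out as a barrier in electronic energy above the separated molecules at M06-2X/6-311+G(d,p)//B3LYP-D3(BJ)/def2-SVP in the gas phase that comes to 9.5 kcal/mol.

What does the step release between reactants and product? The optimised structures have a reaction energy of -28.4 kcal/mol in electronic energy between the separate, relaxed molecules of the two sides at B3LYP-D3(BJ)/def2-SVP in the gas phase. Next stands a reaction energy of -34.4 kcal/mol in electronic energy between the separate, relaxed molecules of the two sides at M06-2X/6-31G(d)//B3LYP-D3(BJ)/def2-SVP in the gas phase. The series closes with a reaction energy of -30.5 kcal/mol in electronic energy between the separate, relaxed molecules of the two sides at M06-2X/6-311+G(d,p)//B3LYP-D3(BJ)/def2-SVP in the gas phase.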